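The ethoxycarbonyl member: `CCOC(=O)/[CH:7]=[CH:5]/[O:2][CH2:9][C:1]#[CH:3]>>CCOC(=O)[C@H:7]([CH:3]=[C:1]=[CH2:9])[CH:5]=[O:2]`. The tert-butyl member: `CC(C)(C)/[CH:7]=[CH:5]/[O:2][CH2:9][C:1]#[CH:3]>>CC(C)(C)[C@H:7]([CH:3]=[C:1]=[CH2:9])[CH:5]=[O:2]`. One class holds both reactions shown: taken from left to right as drawn, either one is a propargyl Claisen-type [3,3]-sigmatropic rearrangement to an allene.

Same in both the ethoxycarbonyl member and the tert-butyl member: six labelled atoms, strung in one open chain on the left-hand side, in the order C3, C1, C9, O2, C5, C7. Left-hand side of each: a propargyl ether, with the terminal alkyne C3 and C1, the methylene carbon C9, and O2 carrying the alkene carbons C5 and C7. Right-hand side of each: an allene and an aldehyde on one carbon. The allene C3, C1, C9 hangs from C7 through C3, and C5 with O2 is the aldehyde group on C7. The new bond: C7-C3 forms. The bond that is gone: O2-C9 breaks. Drawn differently as well: C5-O2 rises to a double bond, C7-C5 drops to a single bond, C9-C1 rises to a double bond, and C1-C3, triple on the left, is double on the right.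

The one changed group: ethoxycarbonyl in one member, tert-butyl in the other. On both sides it sits directly on C7, an atom whose bonds change. On the left, C7 is an alkene carbon bearing the group and one hydrogen. On the right, C7 is a stereocentre bearing the group, one hydrogen, C3 and C5.

Reaction energies are ranked with their signs, the more negative being the lower, and not ranked at 1.0 kcal/mol or less apart; at neither level is a structure relaxed again: reactants and products stand as optimised at B3LYP-D3(BJ)/def2-SVP; neither the kind of energy nor the medium changes: each number is an electronic reaction energy in the gas phase; right-hand side less left-hand side, taken between the reactant and the product, each at its lowest located minimum: that is either member's reaction energy. The ethoxycarbonyl member has a reaction energy of -15.9 kcal/mol at B3LYP-D3(BJ)/def2-SVP, the tert-butyl member one of -23.3 kcal/mol; the difference comes to 7.4 kcal/mol, and the lower value belongs to the tert-butyl member. At B3LYP-D3(BJ)/def2-TZVP the ethoxycarbonyl member shows a reaction energy of -16.2 kcal/mol, the tert-butyl member one of -22.3 kcal/mol; the tert-butyl member's reaction energy is the lower of the two, by 6.1 kcal/mol. The difference, the tert-butyl member's reaction energy less the ethoxycarbonyl member's, is what a formal exchange would cost or give: the tert-butyl member's reaction forwards together with the ethoxycarbonyl member's backwards. As the level changes, the ethoxycarbonyl member's reaction energy shifts by -0.3 kcal/mol, the tert-butyl member's by +1.0 kcal/mol; the difference reads -7.4 kcal/mol at B3LYP-D3(BJ)/def2-SVP and -6.1 kcal/mol at B3LYP-D3(BJ)/def2-TZVP and so changes by 1.3 kcal/mol. The count for this class covers 79 pairs built from 54 reactions: the median shift of a reaction energy is 0.3 kcal/mol in size, the median change of a difference 0.4 kcal/mol; eight in ten differences change by 0.9 kcal/mol or less; 69 pairs can be ranked at B3LYP-D3(BJ)/def2-SVP, and at B3LYP-D3(BJ)/def2-TZVP the ranking is unchanged in 65, reversed in none and lost, as too close, in 4; this pair is part of that count. For a pair of the class that was not counted, no correction is applied: the difference at B3LYP-D3(BJ)/def2-SVP is taken over at B3LYP-D3(BJ)/def2-TZVP, and eight times out of ten that misses by 0.9 kcal/mol or less; the lower member stays the lower in 65 of 69 pairs that can be ranked; for a single reaction energy the median shift, 0.3 kcal/mol, is not above the 0.4 kcal/mol by which a difference changes; the accuracy of either level is not what these counts test. This pair's own difference changes by 1.3 kcal/mol between the two settings, outside the rule's 0.9 kcal/mol; the tert-butyl member stays the lower member, at B3LYP-D3(BJ)/def2-SVP and at B3LYP-D3(BJ)/def2-TZVP.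

How often such an estimate holds was counted on some computed cases of the class; for further cases it may hold less often.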